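What can be read off the drawing before any number is allowed in? In `C[S@:9]([CH2:3][C:1](C=O)=[CH2:5])=[O:6]>>C[S:9][O:6][CH2:5][C:1](C=O)=[CH2:3]` a formyl group sits on C1, the central carbon of the allyl unit. C1 is joined to C3, which carries the sulfur S9 with its methyl group and O6, and to the alkene end C5. In the acetoxy member `[CH2:5]=[C:1]([CH2:3][S@@:9](C)=[O:6])OC(C)=O` an acetoxy group sits on that same C1, and the rest of the molecule is unchanged. As drawn, C5-O6 forms, C3-S9 breaks, C1-C3 rises to a double bond, and C5-C1 and S9-O6 drop to single bonds. The varied group stands on neither C3 nor C5, but next to both of them. At the transition state the reacting atoms form a ring of five atoms.

What should such a group do? One would expect O6 to attack C5 as a nucleophile and the allyl fragment to take on negative charge. The forecaster reasoned that the formyl group would make C5 electrophilic and, mistakenly, that it would spread that charge into its carbonyl; an allyl anion holds its charge on the end carbons, not on the central carbon that bears this group. The forecaster argued that the acetoxy group would push electron density toward C5 and would do nothing for the charge on the allyl fragment. It expected the formyl member to have the lower barrier. The forecaster reasoned that a group on the central carbon would have a reduced conjugative effect on the chain ends, and that the gap should therefore stay moderate.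

Energies are given in electronic energy at ωB97M-V/def2-TZVP//B3LYP-D3(BJ)/def2-SVP in the gas phase and a barrier is counted from the reactant at its lowest located minimum, unless something else is named. The blind forecast that the formyl member would have the lower barrier holds: the barrier in electronic energy above the reactant at its lowest located minimum at ωB97M-V/def2-TZVP//B3LYP-D3(BJ)/def2-SVP in the gas phase for the acetoxy member, 29.4 kcal/mol, is higher than that for the formyl member, 24.2 kcal/mol. On the size of the gap, the blind forecast of 2.5 kcal/mol for the gap by which the formyl member would lie below the other, both barriers taken in electronic energy above the reactant at its lowest located minimum at ωB97M-V/def2-TZVP//B3LYP-D3(BJ)/def2-SVP in the gas phase, came out 2.7 kcal/mol too small. The barrier in electronic energy above the reactant at its lowest located minimum at ωB97M-V/def2-TZVP//B3LYP-D3(BJ)/def2-SVP in the gas phase of the acetoxy member lies 5.2 kcal/mol above that of the formyl member. What does the level used for the geometries give? The barrier in electronic energy above the reactant at its lowest located minimum at B3LYP-D3(BJ)/def2-SVP in the gas phase for the formyl member, 13.2 kcal/mol, is lower than that for the acetoxy member, 17.5 kcal/mol.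

What has to be known now is how each bond stands at each transition state. Bond orders are Wiberg bond orders in the IAO basis, at B3LYP-D3(BJ)/def2-SVP. The group on C1 stands next to C5, and the bond closing there is C5-O6. How close has O6 come? C5-O6 at the transition state of the formyl member, 1.91 Å, is shorter than that bond at the transition state of the acetoxy member, 2.08 Å. How far has that bond come in bond order? The share of its change in bond order that C5-O6 has made at the transition state of the acetoxy member, 36%, is smaller than that at the transition state of the formyl member, 47%. And at the other end of the allyl unit, where S9 departs from C3? C3-S9 at the transition state of the acetoxy member, 2.47 Å, is longer than that bond at the transition state of the formyl member, 2.34 Å. The matching share of change for that bond must be checked as well: the share of its change in bond order that C3-S9 has made at the transition state of the acetoxy member, 56%, is larger than that at the transition state of the formyl member, 44%.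

Do the two bonds keep pace within each member? C5-O6 and C3-S9 are about equally far along at the transition state of the formyl member. At the transition state of the acetoxy member, C5-O6 is less advanced than C3-S9. Where on the path do the saddle points sit? The transition state is central in both members. And where does the step end? The reaction energy in electronic energy between the reactant and the product, each at its lowest located minimum at ωB97M-V/def2-TZVP//B3LYP-D3(BJ)/def2-SVP in the gas phase for the formyl member, 3.5 kcal/mol, and that for the acetoxy member, 2.7 kcal/mol, are about the same.

Does the C3-S9 distance at the transition state go along with the barrier here?

In this pair the lower barrier in electronic energy above the reactant at its lowest located minimum at ωB97M-V/def2-TZVP//B3LYP-D3(BJ)/def2-SVP in the gas phase goes with the shorter C3-S9 distance at the transition state.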